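We begin with the bonds that form and break, and we put the whole step on the board: `[Au+:3]<-1(<-[P:4](C)(C)C)<-[CH:2]#[C:8]1C[NH:5][C:6](=[O:7])C[O:1]c1cc2c(C([C@@H](C2)C)=O)c(Cl)c1Cl>>[Au:3](<-[P:4](C)(C)C)/[CH:2]=[C:8]1\C[NH+:5]=[C:6]([O:7]1)C[O:1]c1c(c(Cl)c2C([C@H](C)Cc2c1)=O)Cl`. In the drawing C8-O7 forms, and Au3-C8 breaks. Behind both geometries and energies stands OrbMol v2, a neural network potential. Now we read the metal: the alkyne C2-C8 sits side-on on Au3, and we note the partner across from it. The ligands of Au3 at the start include trimethylphosphine. From C8 we follow the chain through a methylene to the nitrogen that carries H5, then to the amide carbon C6 with its oxygen O7, and on through a second methylene to O1 and an aromatic ring with two chlorines, part of a methyl-bearing indanone. The step is the closure of a five-membered ring by an amide oxygen on a gold-bound alkyne. The whole carries a single positive charge in all, with no counterion. The drawing leaves us several questions about the path, and we take them in turn. How do C8 and O7 come together? C8-O7 moves from 2.16 Å at the saddle point to 1.48 Å in the second minimum. How does Au3 let go of C8? Au3-C8 runs from 2.33 Å in the first minimum to 2.73 Å at the saddle and to 3.02 Å in the second minimum. And what happens between Au3 and C2? Au3-C2 moves from 2.26 Å through 2.12 Å in the transition structure to 2.06 Å. What becomes of the alkyne? In the first minimum C2-C8 is 1.22 Å, at the saddle point 1.24 Å, in the second minimum 1.31 Å. The angle Au3-C2-C8 runs from 78° in the first minimum to 105° in the transition state and to 126° in the second minimum. How does the amide carbonyl respond? O7-C6 comes to 1.23 Å at the saddle, against 1.22 Å in the first minimum and 1.28 Å in the second minimum. Does the line through the metal hold? The angle P4-Au3-C2 moves from 175° at the saddle to 178° in the second minimum. Does H5 stay near the ether oxygen O1 throughout? The distance H5···O1 is 2.1 Å in the first minimum, 2.1 Å at the saddle and 2.2 Å in the second minimum. With the three shapes on the board, we turn to the energies. OrbMol v2 aims to copy ωB97M-V/def2-TZVPD; a small network trained at this level on similar steps corrected its electronic energies. Zero-point energy is left out of the electronic energies. Values are gas-phase electronic energy, counted from the starting minimum. Our path climbs to a saddle point 11.9 kcal/mol above the start. The path was traced from a single initial conformer. Counted from the start, the final form is 2.2 kcal/mol lower. We finish by writing down 14.1 kcal/mol for the reverse step.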